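How does the path run when this nitrone meets this terminal alkyne, and how high does it climb?

Let us take it slowly and begin with the drawing itself: `CC(=O)/[CH:7]=[N+:4](/C)[O-:8].c1cc(C[C:9]#[CH:2])co1>>CC(=O)[C@H:7]1[N:4](C)[O:8][C:9](Cc2ccoc2)=[CH:2]1`.

Look at the partner that holds nitrogen. C7 carries an acetyl group and one hydrogen, and a double bond joins it to N4. N4 carries a methyl group and the formal positive charge. O8 is bonded to N4 and carries the formal negative charge. Now the second partner. C2 is the end carbon of the triple bond and carries a hydrogen. C9 is the inner carbon of that triple bond, and it carries a methylene group, which links it to a furan ring.

The molecule on the other side of the arrow holds a new ring of five atoms. That ring runs through C7, N4, O8, C9 and C2. The acetyl group is still on C7, the methyl group is still on N4, and the methylene group with its furan ring is still on C9, while C2 and C7 each keep their hydrogen.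

Read the two sides against each other and you can list the bonds. Two bonds form: C7-C2 and O8-C9. C7-N4 drops to a single bond. C2-C9 is drawn triple on the left and double on the right, inside the new ring.

The step drawn here, read from left to right, is a 1,3-dipolar cycloaddition of a nitrone to an alkyne.

Two conventions come in here. Here the level is B3LYP-D3(BJ)/def2-SVP in the gas phase, energies are told in electronic energy and a barrier is measured from the complex of the two partners, save where something else is named. Bond orders are Wiberg bond orders in the IAO basis. Along the path the bonds change in one stage.

Keep your eye on the two atom pairs that must join, C7 with C2 and O8 with C9. 25% of the way along the stretch of the path in which the bonds change, the electronic energy at B3LYP-D3(BJ)/def2-SVP in the gas phase lies 13.0 kcal/mol above the complex of the two partners; C7-C2 measures 2.34 Å (bond order 0.18), O8-C9 measures 2.27 Å (0.17).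

Where does the transition state lie? The transition state is reached at 39% of the stretch of the path in which the bonds change.

How far have the bond changes come there? Judged by how far the bond changes have come at the transition state, 32% on average (under 40% early, over 60% late), the transition state is early; the per cent of the stretch says where it lies on the way, which is another measure.

And how high does that point stand? The calculation gives a 15.4 kcal/mol barrier above the complex of the two partners, in electronic energy at B3LYP-D3(BJ)/def2-SVP in the gas phase. Next to it stands a 17.5 kcal/mol barrier above the complex of the two partners, in electronic energy at ωB97M-V/def2-TZVP//B3LYP-D3(BJ)/def2-SVP in the gas phase.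

Now go on past the transition state and look again at C7-C2 and O8-C9. 100% of the way along the stretch of the path in which the bonds change, the electronic energy at B3LYP-D3(BJ)/def2-SVP in the gas phase lies 33.0 kcal/mol below the complex of the two partners; C7-C2 measures 1.55 Å (bond order 0.96), O8-C9 measures 1.43 Å (0.98).

The point at 100% of that stretch is not the path's end: its energy stands 7.6 kcal/mol above the minimum at the product end of the path. The step carries a reaction energy that comes to -40.6 kcal/mol between the minima at the two ends of the path, in electronic energy at B3LYP-D3(BJ)/def2-SVP in the gas phase.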